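`[CH2:9]=[O+:3][O-:2].CC(=O)/[CH:5]=[CH:7]/Cl`

Notes on one swap. As drawn, the enone carries an acetyl group on C5 and the varied group on C7: chlorine in `CC(=O)/[CH:5]=[CH:7]/Cl`, trifluoromethyl in `CC(=O)/[CH:5]=[CH:7]/C(F)(F)F`. The other partner is `[CH2:9]=[O+:3][O-:2]` in both members. Two bonds form: C9-C7 and O2-C5. C9-O3 and C7-C5 each drop to a single bond. The chloro product `CC(=O)[C@H]1OOC[C@@H]1Cl` holds a five-membered ring with both oxygens in it. The swap therefore sits directly on an atom that gains a bond, and the acetyl group stays on the other alkene carbon.

From these structures one would expect the swap to matter most at C7. The forecaster reasoned that the trifluoromethyl group would pull density out of the alkene at C7, the carbon that the electrophilic C9 must attack. It also expected the size of that group to hinder the approach of C9 to C7. The forecaster reasoned that chlorine would withdraw as well but would push density back into the alkene through its lone pairs. It expected the smaller chlorine to leave C9 a freer approach. The forecaster assumed that the acetyl end would be left unchanged by either group. The forecaster concluded that the chloro member should have the lower barrier, and it judged that a definite gap would separate the two.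

The level is ωB97M-V/def2-TZVP//B3LYP-D3(BJ)/def2-SVP in the gas phase and the energies are given in electronic energy, unless something else is named; a barrier is counted from the separated molecules. The blind forecast that the chloro member would have the lower barrier does not hold: the barrier in electronic energy above the separated molecules at ωB97M-V/def2-TZVP//B3LYP-D3(BJ)/def2-SVP in the gas phase for the trifluoromethyl member, -9.7 kcal/mol, is lower than that for the chloro member, -6.6 kcal/mol. On the margin, the blind forecast of 1.5 kcal/mol for the gap by which the chloro member would lie below the other, both barriers taken in electronic energy above the separated molecules at ωB97M-V/def2-TZVP//B3LYP-D3(BJ)/def2-SVP in the gas phase, came out 4.6 kcal/mol too large. Going from one group to the other, the barrier in electronic energy above the separated molecules at ωB97M-V/def2-TZVP//B3LYP-D3(BJ)/def2-SVP in the gas phase of the chloro member lies 3.1 kcal/mol above that of the trifluoromethyl member.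

The swapped group sits on C7. The next bond to ask about is C9-C7. By bond order is meant the Wiberg bond order in the IAO basis, at B3LYP-D3(BJ)/def2-SVP. How far has it come at the transition state? The share of its change in bond order that C9-C7 has made at the transition state of the chloro member, 22%, is larger than that at the transition state of the trifluoromethyl member, 14%. Then O2-C5: O2-C5 has made 17% of its change in bond order at the transition state of the chloro member, while O2-C5 has made 12% of its change in bond order at the transition state of the trifluoromethyl member. Within the trifluoromethyl member, C9-C7 and O2-C5 are about equally far along at the transition state of the trifluoromethyl member. Now both forming bonds as a pair: the mean share of their change in bond order that the two forming bonds have made at the transition state of the chloro member, 20%, is larger than that at the transition state of the trifluoromethyl member, 13%. The transition state is early in both members.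

How evenly do the two bonds change? The synchronicity at the transition state of the trifluoromethyl member, 0.91, and that at the transition state of the chloro member, 0.87, are about the same.

Where does the step end? The reaction energy in electronic energy between the separate, relaxed molecules of the two sides at ωB97M-V/def2-TZVP//B3LYP-D3(BJ)/def2-SVP in the gas phase for the chloro member, -69.9 kcal/mol, is higher than that for the trifluoromethyl member, -73.7 kcal/mol.

One more look at the barriers, now with the energies taken at the level of the geometries: the barrier in electronic energy above the separated molecules at B3LYP-D3(BJ)/def2-SVP in the gas phase for the chloro member, -10.0 kcal/mol, is higher than that for the trifluoromethyl member, -13.3 kcal/mol.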